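The groups at the reacting atoms can be read off the drawing: `Clc1ccc(/[CH:9]=[CH:3]/[CH2:8][B:1]2OCCO2)cc1>>Clc1ccc([C@H:9]([CH:3]=[CH2:8])[B:1]2OCCO2)cc1`. As drawn, from left to right, this step is a 1,3-borotropic shift of an allylboron compound. In the reactant, B1 stands at one end of a three-carbon chain, bonded to the methylene carbon C8. B1 also carries two oxygen atoms. These oxygens belong to a five-membered ring made up of boron, both oxygens and the two carbons of the ethylene glycol unit. Boron has three neighbours on each side of the reaction: two oxygens and one carbon. C8 bears two hydrogens besides boron and C3. C3 bears one hydrogen and is joined to C9 by a double bond, drawn trans, with C8 and the aryl ring on opposite sides. C9 bears one hydrogen and a benzene ring, and that ring carries a chlorine atom para to C9. The reactant has no stereocentre as drawn. Neither the chlorine nor the ring oxygens take part in any bond that changes.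

Four bonds change between the labelled atoms. The bond B1-C8 breaks, and the new bond B1-C9 forms. C3-C9 drops to a single bond, and C8-C3 rises to a double bond. The carbon chain keeps its connections, and reactant and product are isomers. In the product, C9 bears boron, hydrogen, the aryl ring and C3, and is a stereocentre drawn with one configuration, while C8 is now a methylene end with no bond to boron.

Geometries from B3LYP-D3(BJ)/def2-SVP; on them electronic energies in the gas phase, barriers from the reactant at its lowest located minimum. This step's barrier reads 44.6 kcal/mol at B3LYP/def2-SVP and 42.0 kcal/mol at B3LYP-D3(BJ)/def2-SVP, a move by -2.6 kcal/mol. In its class, 47 steps computed alike, the same change comes to -2.5 kcal/mol in the median and to between -3.0 kcal/mol and -1.5 kcal/mol in eight of ten: this step lies inside that span. For a next step of this class computed alike: add the class's median to the barrier at B3LYP/def2-SVP and allow for 1.0 kcal/mol: so near the sum came to the barrier at B3LYP-D3(BJ)/def2-SVP in eight of ten or more of these steps. Held against this step: the sum, 42.1 kcal/mol, lies 0.1 kcal/mol from the barrier at B3LYP-D3(BJ)/def2-SVP, 42.0 kcal/mol: inside the allowance.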